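Which groups sit on the reacting atoms? In `C[O:3][C:2][CH2:5]c1cccc(C(F)(F)F)c1>>C[O:3]/[CH:2]=[CH:5]/c1cccc(C(F)(F)F)c1`, the left side shows C2 bonded to two atoms: O3, the oxygen of a methoxy group, and C5, a methylene carbon. C5 bears H5, another hydrogen and a benzene ring, and that ring carries a trifluoromethyl group meta to C5. As drawn, from left to right, this step is a 1,2-shift of hydrogen in a singlet carbene.

Where in the reactant is the carbene centre? It is C2, which bears no hydrogen as drawn. Its two bonds, O3-C2 and C5-C2, are both drawn single. The neighbouring C5 has four substituents and is the atom that supplies the hydrogen.

Which bonds change between the named atoms? The H5-C5 bond breaks and the H5-C2 bond forms, and H5 is the one atom that changes its partner. C5-C2 rises to a double bond. O3-C2 is drawn single on both sides. The methyl group on O3, the benzene ring and the trifluoromethyl group keep their bonds as drawn, and the chain from O3 through C2 and C5 to the ring stays connected in the same order. Reactant and product are isomers, with every atom of the left side present on the right.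

What does each reacting atom bear in the product? C2 now bears the former H5 and the methoxy group, and C5 bears one hydrogen and the ring. The new double bond has the methoxy group at one end and the ring at the other, which makes the product an enol ether.

The geometries come from B3LYP-D3(BJ)/def2-SVP; the barriers, electronic energies in the gas phase, count from the reactant at its lowest located minimum. The barrier of this step: 18.7 kcal/mol at B3LYP-D3(BJ)/def2-SVP; 20.7 kcal/mol at ωB97M-V/def2-TZVP; the move, +2.0 kcal/mol. That move has a median of +0.8 kcal/mol in its class (117 steps computed alike) and runs from -0.7 kcal/mol to +2.2 kcal/mol in eight of ten: this step lies inside that span. A next step of this class computed alike: its barrier at B3LYP-D3(BJ)/def2-SVP plus the class's median, give or take 1.5 kcal/mol, is what to expect at ωB97M-V/def2-TZVP: it held in eight of ten or more of these steps. This step's own sum, 19.5 kcal/mol, misses its barrier at ωB97M-V/def2-TZVP by 1.2 kcal/mol: within the allowance; without the median added the miss is 2.0 kcal/mol; this step is one of the 117 steps counted.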